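The groups at the reacting atoms can be read directly from the drawn reaction, `CCOC(=O)[N-:7]/[N+:8](C)=[N:6]/C.C[CH:5]=[CH2:4]>>CCOC(=O)[N:7]1[N:8](C)[N:6](C)[CH2:4][C@@H:5]1C`.

As drawn, from left to right, this step is a 1,3-dipolar cycloaddition of an azimine to an alkene.

The azimine is `CCOC(=O)[N-:7]/[N+:8](C)=[N:6]/C`, a chain of three nitrogen atoms with N7 and N6 at its ends and N8 at its centre. The alkene is `C[CH:5]=[CH2:4]`, which is propene.

N7 carries the ethoxycarbonyl group, so the carbonyl carbon of that group is bonded directly to a reacting atom, and N7 is drawn with the formal negative charge. N8 carries a methyl group and the formal positive charge. N6 carries a methyl group as well and is drawn with a double bond to N8. The two ends of the chain therefore bear different groups: the ester group on one, a methyl group on the other. In the alkene, C4 is a methylene end with two hydrogens and no carbon substituent. C5 carries one hydrogen and a methyl group, and the double bond joins it to C4.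

The pairing of these ends can be read from the labels. The methyl-bearing nitrogen N6 is joined to the methylene end C4, and the ester-bearing nitrogen N7 is joined to the methyl-bearing carbon C5. Two bonds form, N6-C4 and N7-C5. N6-N8 drops to a single bond, and C4-C5 drops to a single bond. The link between N7 and N8 is drawn single on both sides of the reaction.

The product is `CCOC(=O)[N:7]1[N:8](C)[N:6](C)[CH2:4][C@@H:5]1C`, a saturated ring of five atoms running N7, N8, N6, C4, C5, drawn with no formal charges. Every atom of both starting molecules is still present in it. The ethoxycarbonyl group stays on N7, methyl groups stand on N8, N6 and C5, and C4 is the one ring member with two hydrogens. C5 is a stereocentre, drawn with a single configuration.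

At the saddle point the reacting atoms form a ring of five atoms, in the endo arrangement. The path was followed from that saddle point down to both ends, and the question put to it is how far the two new bonds have come at the top.

Counted from the complex of the two partners, the energies are electronic, at B3LYP-D3(BJ)/def2-SVP in the gas phase; how far a bond has come is measured by the share made of its change in Wiberg bond order from end to end of the path.

The barrier comes to 14.1 kcal/mol, the reaction energy to -33.1 kcal/mol.

The saddle point in numbers: N6-C4 2.14 Å (bond order 0.38) and N7-C5 2.19 Å (bond order 0.33).

On the mean the two forming bonds have come 36% of their way at the saddle point; the 45 steps of its class computed alike show a median of 39%, eight of ten between 35% and 41%: this step lies at the lower edge of that span.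

Halved at the median of their reaction energies, -26.9 kcal/mol, these steps show a median of 38% at the saddle points of the more downhill half and of 40% in the other half: in this class the bonds have come less far at the saddle points of the more downhill steps; this step is of the more downhill half.

Beside two other classes computed alike, from the most downhill on, each with its median reaction energy and the median of how far the bonds have come at its saddle points: a 1,3-dipolar cycloaddition of a diazo compound to an alkyne, 233 steps: -44.0 kcal/mol, 27%; this step's class, 45 steps: -26.9 kcal/mol, 39%; a 1,3-shift of a silyl group from nitrogen to oxygen, 46 steps: +9.2 kcal/mol, 51%.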